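The bonds to be made and broken stand in the drawn reaction `C1CO[B:6]([CH2:4][C:9]#[CH:3])O1.CC(C)[CH:7]=[O:5]>>CC(C)[C@@H:7]([CH:3]=[C:9]=[CH2:4])[O:5][B:6]1OCCO1`: C3-C7 and B6-O5 form, and C4-B6 breaks. As drawn, from left to right, this step is a propargylboration of an aldehyde, in which the far end of the triple bond takes the carbonyl carbon over a ring of six. In the boron-bearing reactant, B6 belongs to a five-membered ring with two oxygens, C4 is a methylene end joined to B6, and C9 carries the triple bond to C3. On the product side, C9-C4 rises to a double bond, C3-C9 drops from a triple to a double bond and O5-C7 drops to a single bond, while B6 keeps its ring and holds O5 as a third oxygen. How high is the saddle point between these two ends? And how far apart do the numbers lie when the kind of energy or the starting point of the count changes?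

Unless the sentence names something else, read every energy as electronic energy at ωB97M-V/def2-TZVP on geometries from B3LYP-D3(BJ)/def2-SVP in the gas phase and every barrier as measured from the separated molecules. The calculation gives a 7.1 kcal/mol barrier above the separated molecules, in electronic energy at ωB97M-V/def2-TZVP//B3LYP-D3(BJ)/def2-SVP in the gas phase. Moving away from the bare electronic energy, the first stop is an 8.5 kcal/mol barrier above the separated molecules, in electronic energy with zero-point energy at ωB97M-V/def2-TZVP//B3LYP-D3(BJ)/def2-SVP in the gas phase. Next stands a 7.2 kcal/mol barrier above the separated molecules, in enthalpy at ωB97M-V/def2-TZVP//B3LYP-D3(BJ)/def2-SVP in the gas phase. The step to free energy brings a 24.3 kcal/mol barrier above the separated molecules, in free energy (harmonic, 1 atm) at ωB97M-V/def2-TZVP//B3LYP-D3(BJ)/def2-SVP in the gas phase. A change of standard state gives a 22.4 kcal/mol barrier above the separated molecules, in free energy (harmonic, 1 M) at ωB97M-V/def2-TZVP//B3LYP-D3(BJ)/def2-SVP in the gas phase. The treatment of low modes after Grimme places the entropy of each vibration between that of a harmonic oscillator and that of a free rotor, closer to the rotor the softer the vibration, and leaves zero-point energy and enthalpy harmonic. On that treatment the saddle point stands at a 23.6 kcal/mol barrier above the separated molecules, in free energy (low modes after Grimme, 1 atm) at ωB97M-V/def2-TZVP//B3LYP-D3(BJ)/def2-SVP in the gas phase. The change of standard state then gives a 21.7 kcal/mol barrier above the separated molecules, in free energy (low modes after Grimme, 1 M) at ωB97M-V/def2-TZVP//B3LYP-D3(BJ)/def2-SVP in the gas phase.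

From where is all this counted? Every figure so far has the separated molecules as its zero. The two molecules also form a complex at the reactant end of the path, and this minimum offers a second zero. From that complex the calculation finds a 14.4 kcal/mol barrier above the complex of the two partners, in electronic energy at ωB97M-V/def2-TZVP//B3LYP-D3(BJ)/def2-SVP in the gas phase. The same zero gives a 15.1 kcal/mol barrier above the complex of the two partners, in electronic energy with zero-point energy at ωB97M-V/def2-TZVP//B3LYP-D3(BJ)/def2-SVP in the gas phase, and also a 13.4 kcal/mol barrier above the complex of the two partners, in enthalpy at ωB97M-V/def2-TZVP//B3LYP-D3(BJ)/def2-SVP in the gas phase. Free energy comes out as a 19.4 kcal/mol barrier above the complex of the two partners, in free energy (harmonic, 1 atm) at ωB97M-V/def2-TZVP//B3LYP-D3(BJ)/def2-SVP in the gas phase. With the low modes treated after Grimme, the result is a 17.7 kcal/mol barrier above the complex of the two partners, in free energy (low modes after Grimme, 1 atm) at ωB97M-V/def2-TZVP//B3LYP-D3(BJ)/def2-SVP in the gas phase. The level of the geometries has its own gap between the two zeros. Counted from the complex of the two partners the barrier in electronic energy at B3LYP-D3(BJ)/def2-SVP in the gas phase is 9.5 kcal/mol higher than counted from the separated molecules. Keep basis-set superposition in mind: with a double-zeta basis, partners that sit close use each other's basis functions, so the complex and the saddle point both come out a few kcal/mol too low relative to the separated molecules.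

Where does the step lead? The path has a -35.0 kcal/mol reaction energy between the minima at the two ends of the path, in electronic energy at B3LYP-D3(BJ)/def2-SVP in the gas phase. The same path shows a -33.0 kcal/mol reaction energy between the minima at the two ends of the path, in electronic energy at ωB97M-V/def2-TZVP//B3LYP-D3(BJ)/def2-SVP in the gas phase.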